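`C[Se@@:8](=[O:7])[CH2:5]/[CH:1]=[CH:3]/c1ccncc1`

C3-O7 has to be made and C5-Se8 has to be broken in `C[Se@@:8](=[O:7])[CH2:5]/[CH:1]=[CH:3]/c1ccncc1>>C[Se:8][O:7][C@@H:3](c1ccncc1)[CH:1]=[CH2:5]`. The step drawn here, read from left to right, is a [2,3]-sigmatropic rearrangement of an allylic sulfoxide or selenoxide (the Mislow-Evans type). On the left stands a selenoxide: Se8 carries a methyl group, a double bond to O7 and the methylene carbon C5 of a three-carbon chain. C5 is joined to C1, and C1 is double-bonded to C3, with that double bond drawn trans. C3 carries one hydrogen and a pyridine ring, attached through the ring carbon opposite the ring nitrogen. Se8 is drawn as a stereocentre. On the right stands an open chain in which O7 bridges Se8 and C3. Se8 holds the methyl group and O7 through single bonds and is drawn with no stereo mark. C3 is now the drawn stereocentre, bearing hydrogen, O7, C1 and the pyridine ring. Se8-O7 drops to a single bond, C3-C1 drops to a single bond, and C1-C5 rises to a double bond. C5 is a terminal methylene on the product side. The ring of the transition state has five atoms: C3, C1, C5, Se8 and O7. The comparison is of electronic energies in the gas phase; by reaction energy is meant the difference between the reactant and the product, each at its lowest located minimum; the two levels differ in how the energy is computed, not in the structures: the geometries are those of B3LYP-D3(BJ)/def2-SVP. This step's reaction energy reads -13.9 kcal/mol at B3LYP-D3(BJ)/def2-SVP and -7.1 kcal/mol at B3LYP-D3(BJ)/def2-TZVP, a shift of +6.8 kcal/mol. Among the 139 steps counted for this class, shifts run from +6.5 kcal/mol to +13.0 kcal/mol in eight cases of ten, with a median of +11.6 kcal/mol; among those counted, this step lies inside that span. For a further step in this class, the estimate of the reaction energy at B3LYP-D3(BJ)/def2-TZVP is the value at B3LYP-D3(BJ)/def2-SVP plus 11.6 kcal/mol, with a margin of 5.1 kcal/mol, as far as that span reaches from the median; that margin is on the change of level alone. For this step the rule yields -13.9 kcal/mol plus 11.6 kcal/mol, that is -2.3 kcal/mol, where B3LYP-D3(BJ)/def2-TZVP gives -7.1 kcal/mol, a gap of 4.8 kcal/mol, inside the margin.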